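`C[C:1](=O)[O:3]/[CH:2]=[C:6](/c1ccccn1)[C:8](C)=[O:5]>>C[C:1](=O)[O:5]/[C:8](C)=[C:6](/c1ccccn1)[CH:2]=[O:3]`

`C[C:1](=O)[O:3]/[CH:2]=[C:6](/CC#N)[C:8](C)=[O:5]>>C[C:1](=O)[O:5]/[C:8](C)=[C:6](/CC#N)[CH:2]=[O:3]`

The two reactions drawn here belong to one class: read from left to right, each is a 1,5-shift of an acyl group between the two oxygens of an enol ester of a 1,3-dicarbonyl compound.

The two reactions differ at one position: C6 carries a 2-pyridyl ring in the 2-pyridyl member and a cyanomethyl group, a methylene joined to a cyano group, in the cyanomethyl member. Everything else in the two reactants is the same. Each reactant has a carbon-carbon double bond between C2 and C6. C2 bears one hydrogen and the oxygen O3, and O3 carries an acetyl group through its carbonyl carbon C1. C6 bears, besides the varied group, a second acetyl group, whose carbon C8 is doubly bonded to O5 and also holds a methyl group. In both reactions O5-C1 forms and O3-C1 breaks. The acetyl group of C1 passes from O3 to O5. Along the chain from O3 through C2 and C6 to C8 and O5, the drawn bonds alternate the other way: C2-O3 rises to a double bond, C6-C2 drops to a single bond, C8-C6 rises to a double bond and O5-C8 drops to a single bond. The varied group stays on C6, the middle atom of that chain. C6 is next to C2 and C8, and it is two bonds from O3 and from O5, the oxygens that lose and gain the bond to C1; C6 itself keeps its three neighbours. Each product is an isomer of its reactant: an enol ester in which O5 carries the acetyl group of C1, C8 holds the methyl group and is doubly bonded to C6, and C2 with O3 forms an aldehyde group on C6.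

The two barriers have one kind of zero: the reactant at its lowest located minimum; the level B3LYP-D3(BJ)/def2-SVP and the gas phase hold for every barrier here; at 1.0 kcal/mol or less a gap counts as too close to call; both kinds of energy rest on the geometries computed at B3LYP-D3(BJ)/def2-SVP, and the harmonic frequencies are computed there too; for the free energies every molecule counts as an ideal gas at 1 atm and 298.15 K.

The 2-pyridyl member's barrier stands at 15.4 kcal/mol and the cyanomethyl member's at 18.0 kcal/mol in electronic energy: the two lie 2.6 kcal/mol apart, and the 2-pyridyl member has the lower barrier.

In free energy the barrier is 17.3 kcal/mol for the 2-pyridyl member and 18.7 kcal/mol for the cyanomethyl member: the two lie 1.4 kcal/mol apart, and the 2-pyridyl member has the lower barrier.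

From electronic energy to free energy the 2-pyridyl member's barrier moves by +1.9 kcal/mol and the cyanomethyl member's by +0.7 kcal/mol; with its sign, as the cyanomethyl member's barrier less the 2-pyridyl member's, the gap reads +2.6 kcal/mol and then +1.4 kcal/mol: a move of 1.2 kcal/mol.

With 311 pairs of 235 reactions of this class counted, by size, the median move is 0.6 kcal/mol for a barrier and 0.4 kcal/mol for a gap, and eight gaps of ten move by 0.7 kcal/mol or less; among the 175 pairs with a called gap in electronic energy the order is the same in free energy for 148, the other way round for none and too close to call for 27; this pair is one of those counted.

If a further pair of this class is in question, take the gap in electronic energy as the estimate of the gap in free energy, usually to within 0.7 kcal/mol; a single barrier moves further, though by less than twice as much: 0.6 kcal/mol in the median against 0.4 kcal/mol; the 0.7 kcal/mol comes from the spread of the gaps' moves and holds nothing of the error of the harmonic treatment.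

Worked on this pair: a move of 1.2 kcal/mol, beyond the 0.7 kcal/mol that eight of ten keep; the order of the two holds, with the 2-pyridyl member the lower in electronic energy as in free energy.

How often such an estimate holds was counted on some computed cases of the class; for further cases it may hold less often.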